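What sits on the reacting atoms? In the diene `CC[C:3]1=[CH:5][CH:2]=[CH:9]C1`, a five-membered ring, C3 carries an ethyl group, while C5, C2 and C9 each carry one hydrogen. In the alkene `N#C/[CH:7]=[CH:8]/Cl`, C7 bears the cyano group and C8 the chlorine atom.

Which bonds must change? C3-C7 forms and C9-C8 forms. C5-C2 rises to a double bond, whereas C3-C5, C2-C9 and C7-C8 each drop to a single bond. The reacting atoms make a ring of six atoms at the transition state, in the endo shape, and the product is `CC[C@@]12C=C[C@@H](C1)[C@@H](Cl)[C@@H]2C#N`.

How high should the climb be? The forecaster reasoned that the ethyl group acts as a weak donor on the diene and that the cyano group draws electrons out of the alkene. It reasoned that this pairing of ends joins the large orbital coefficients, which should ease the step. The forecaster thought that making a bond at the ethyl-bearing carbon would cost something extra, and it expected the fully substituted bridgehead to trim the energy released. Two new sigma bonds paid for by two pi bonds should still leave the product below the reactants.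

Before any energy comes the convention: barriers are counted from the separated molecules; unless something else is named they are given in electronic energy, in the gas phase, at ωB97M-V/def2-TZVP//B3LYP-D3(BJ)/def2-SVP. On that footing the saddle point has a 13.7 kcal/mol barrier in electronic energy above the separated molecules at ωB97M-V/def2-TZVP//B3LYP-D3(BJ)/def2-SVP in the gas phase. The blind forecast of 17.5 kcal/mol for the barrier in electronic energy above the separated molecules at ωB97M-V/def2-TZVP//B3LYP-D3(BJ)/def2-SVP in the gas phase was 3.8 kcal/mol too high. For the product side, the blind forecast of -26.0 kcal/mol for the reaction energy in electronic energy between the separate, relaxed molecules of the two sides at ωB97M-V/def2-TZVP//B3LYP-D3(BJ)/def2-SVP in the gas phase was 8.0 kcal/mol too high.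

What does the kind of energy do to this number? With vibrations included, going from electronic energy to electronic energy with zero-point energy at B3LYP-D3(BJ)/def2-SVP in the gas phase raises the barrier, counted from the separated molecules, by 1.8 kcal/mol. One step on, going from electronic energy to enthalpy at B3LYP-D3(BJ)/def2-SVP in the gas phase raises the barrier, counted from the separated molecules, by 1.1 kcal/mol. With the entropy term, the same saddle point stands as a 28.8 kcal/mol barrier in free energy (harmonic, 1 atm) above the separated molecules at ωB97M-V/def2-TZVP//B3LYP-D3(BJ)/def2-SVP in the gas phase.

What is the treatment of low modes after Grimme? Each vibration's entropy is placed between that of a harmonic oscillator and that of a free rotor, closer to the rotor the softer the vibration is, while zero-point energy and enthalpy stay harmonic. Treated this way, the calculation finds a 29.2 kcal/mol barrier in free energy (low modes after Grimme, 1 atm) above the separated molecules at ωB97M-V/def2-TZVP//B3LYP-D3(BJ)/def2-SVP in the gas phase.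

And the standard state? The harmonic value then reads as a 26.9 kcal/mol barrier in free energy (harmonic, 1 M) above the separated molecules at ωB97M-V/def2-TZVP//B3LYP-D3(BJ)/def2-SVP in the gas phase.

From where is the count taken? The two partners form a complex on the way to the saddle point, and from it the climb comes out as an 18.8 kcal/mol barrier in electronic energy above the complex of the two partners at ωB97M-V/def2-TZVP//B3LYP-D3(BJ)/def2-SVP in the gas phase.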